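`CC(=O)/[CH:8]=[N+:2](/C)[O-:7].c1cc([C:1]#[CH:6])ccn1>>CC(=O)[C@@H:8]1[N:2](C)[O:7][CH:6]=[C:1]1c1ccncc1`

`CC(=O)/[CH:8]=[N+:2](/C)[O-:7].N#CC[C:1]#[CH:6]>>CC(=O)[C@@H:8]1[N:2](C)[O:7][CH:6]=[C:1]1CC#N`

Read from left to right, both reactions drawn here are of one class: each is a 1,3-dipolar cycloaddition of a nitrone to an alkyne.

What stays the same in both reactions is the nitrone and the way it joins the alkyne. In the nitrone, C8 is double-bonded to N2. N2 also carries a methyl group and O7, with a formal plus charge on N2 and a formal minus charge on O7. C8 carries one hydrogen and an acetyl group. The alkyne in each case is a terminal one, with a triple bond C1-C6 and a hydrogen on C6. Two bonds form, C8-C1 and O7-C6, and no bond is drawn as breaking outright. C8-N2 drops to a single bond, and the triple bond C1-C6 ends up as a double bond.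

The one thing changed is the group on C1. In the 4-pyridyl member it is a pyridine ring, attached through the ring carbon opposite the ring nitrogen. In the cyanomethyl member it is a methylene carrying a cyano group. In both members the group sits directly on a reacting atom: C1 is the alkyne carbon that takes on the new bond to C8. Each product is a five-membered ring running from C8 through N2, O7, C6 and C1 back to C8, with no formal charges left. The methyl group stays on N2, the acetyl group on C8, and the changed group on C1.

At 1.0 kcal/mol or less a gap counts as too close to call; all barriers here come from one level, B3LYP-D3(BJ)/def2-SVP, in the gas phase; both kinds of energy rest on the geometries computed at B3LYP-D3(BJ)/def2-SVP, and the harmonic frequencies are computed there too; the two barriers have the same kind of zero: the separated molecules; a free energy here means 298.15 K and an ideal gas at 1 atm for every molecule; at the saddle point the two molecules move as one: of two molecules' translation and rotation only one molecule's is left, and the free energy counts that loss where the electronic energy does not.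

In electronic energy one finds a barrier of 7.7 kcal/mol for the 4-pyridyl member and of 5.1 kcal/mol for the cyanomethyl member: the cyanomethyl member has the lower barrier, by 2.6 kcal/mol.

In free energy, the 4-pyridyl member has a barrier of 20.9 kcal/mol and the cyanomethyl member one of 19.0 kcal/mol; the cyanomethyl member's is the lower by 1.9 kcal/mol.

From electronic energy to free energy the 4-pyridyl member's barrier moves by +13.2 kcal/mol and the cyanomethyl member's by +13.9 kcal/mol; the gap between the two, counted as the cyanomethyl member's barrier less the 4-pyridyl member's, changes from -2.6 kcal/mol to -1.9 kcal/mol, by 0.7 kcal/mol.

For the 332 pairs counted in this class, which 337 reactions make up, a single barrier moves by a median of 13.5 kcal/mol, the gap of a pair by a median of 0.4 kcal/mol, signs left aside; eight of ten gaps stay within 0.9 kcal/mol; where the gap is called in electronic energy, in 222 pairs, the order holds in free energy in 196, turns in none and is too close to call in 26; this pair is among those counted.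

Where a further pair of the class comes in, the gap in free energy is estimated as the gap in electronic energy, plus or minus 0.9 kcal/mol in eight cases of ten; the barriers themselves move at least twice as far: 13.5 kcal/mol in the median against 0.4 kcal/mol; how true the harmonic treatment is lies outside these numbers.

Worked on this pair: a move of 0.7 kcal/mol, within the allowance of 0.9 kcal/mol; the pair's order holds: the cyanomethyl member has the lower barrier in electronic energy and in free energy.

How often such an estimate holds was counted on some computed cases of the class; for further cases it may hold less often.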